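`C[CH:6](C)[CH2:4][CH2:5][N:7]([C:2](c1ncccc1O)=[O:1])[CH2:3]c1ccc(F)cc1`

The step leaves every connection in place: the pyridine ring with its hydroxyl beside the attachment point, the carbonyl at C2, the benzyl arm at C3 with fluorine at the far end of its ring, and the branched chain running from C5 through C4 to C6 all hold to the same atoms on both sides. Only the arrangement about one bond changes.

The molecule is `C[CH:6](C)[CH2:4][CH2:5][N:7]([C:2](c1ncccc1O)=[O:1])[CH2:3]c1ccc(F)cc1`.

The step is a rotation about the bond from carbon to nitrogen of a tertiary amide.

The moving part is C2-N7, the bond from the carbonyl carbon to the nitrogen that carries C3 and C5, while the pyridine ring hangs on C2 and O1 is the carbonyl oxygen.

The origin of the energies and geometries is a neural network potential, OrbMol v2.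

The forecaster reasoned from the drawing alone. Turning C2-N7 meant breaking the donation from the lone pair on N7 into the carbonyl, and an aryl amide was judged to pay a little less for that than an ordinary tertiary amide. The hydroxyl beside the attachment point, however, seemed placed to donate a hydrogen bond to O1, closing a ring, holding the pyridine in the carbonyl plane and, together with the electron-poor ring, strengthening the pull on N7 in the start; at the saddle that bond would weaken, and the barrier should rise. Against this the forecaster set the pressure of the flattened ring on the chain through C5, partly released at the saddle, and some further strain from the ring nitrogen's lone pair beside N7. The benzyl arm at C3 and the flexible chain at C5 looked alike in bulk, which suggested a start and an end about equal in energy. Neither group was thought to hinder the twist much, as both could swing aside. The net call was a modest rise over a plain aryl amide, with N7 going pyramidal at the saddle and C2-N7 stretching toward a single bond.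

Gas-phase electronic energy is meant, measured from the first minimum.

The calculated turn carries a barrier of 16.1 kcal/mol.

The path began from one initial conformer.

For the barrier the forecast stood at 17.0 kcal/mol, 0.9 kcal/mol too high. The end minus the start is -0.2 kcal/mol, too little to call one the lower.

The side of O1 is held by C3 in the first minimum and by C5 in the second minimum. The turn itself is read from the two torsions about the axis. In the first minimum the torsion angle O1-C2-N7-C5 is about -165°, at the saddle point 67°, in the second minimum about 5°, and the dihedral angle O1-C2-N7-C3 passes from about 15° through -55° at the saddle point to about -155°. At the transition state both groups on N7 lean toward O1, one on each face of the carbonyl plane.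

The geometry at the axis comes next. In the first minimum C2-N7 is 1.35 Å, at the saddle point 1.42 Å, in the second minimum 1.35 Å. The guess for the axis at the saddle point, 1.44 Å, came out 0.02 Å too long. The angle sum at N7 reads about 330° in the transition state, against 360° in the first minimum and 357° in the second minimum. At the transition state C2-O1 stands at 1.22 Å; it is 1.24 Å in the first minimum and 1.24 Å in the second minimum.

The potential approximates ωB97M-V in def2-TZVPD.

Attention then passes to the chain on N7. The group joined through C4-C5 turns as well: at the saddle point the torsion angle C6-C4-C5-N7 comes to 95°; it is about 55° in the first minimum and about 55° in the second minimum. A turn about C5-N7 comes with the motion.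

Just one of the two ways over the top was followed.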